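For the step `CCOC(=O)c1ccc(/[N:7]=[CH:4]/[C:3](C)=[N+:1]=[N-:5])cc1>>CCOC(=O)c1ccc(-[n:7]2[cH:4][c:3](C)[n:1][n:5]2)cc1`, which bonds change, between which labelled atoms, and what barrier does the step carry?

As drawn, from left to right, this step is a ring closure of an alpha-diazoimine to a 1,2,3-triazole.

One bond has to be made, N7-N5, and no bond has to be broken outright. N5 is the terminal nitrogen of the diazo group and carries the formal negative charge. N1 is the inner nitrogen of that group, carries the formal positive charge, and is joined by double bonds to C3 and to N5 as drawn. N7 is the imine nitrogen: it is neutral, has a double bond to C4, and stands on a benzene ring, whose opposite carbon bears an ethyl ester group. C4 bears one hydrogen and is joined by a single bond to C3, which also bears a methyl group. The five atoms N7, C4, C3, N1 and N5 therefore form an open chain whose two ends are unbonded, so joining those ends closes a five-membered ring. Reactant and product are isomers, and the ester group and the methyl group take no part in the bond changes.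

What is new in the product is this ring of three nitrogens and two carbons, closed by N7-N5, with the two formal charges gone. N7 now has the aryl group as its only substituent outside the ring. Written with alternating bonds, C4-C3 rises to a double bond, and N7-C4 and C3-N1 each drop to a single bond.

Barriers from the minimum at the reactant end of the path, in electronic energy, in the gas phase, on geometries optimised at B3LYP-D3(BJ)/def2-SVP.

Between B3LYP-D3(BJ)/def2-SVP and ωB97M-V/def2-TZVP this step's barrier moves by +2.3 kcal/mol: from 6.7 kcal/mol to 9.0 kcal/mol.

The 31 steps of its class computed alike show +2.3 kcal/mol in the median for that change, eight of ten between +2.1 kcal/mol and +2.3 kcal/mol: this step lies at the upper edge of that span.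

A next step of this class computed alike: its barrier at B3LYP-D3(BJ)/def2-SVP plus the class's median, give or take 0.2 kcal/mol, is what to expect at ωB97M-V/def2-TZVP: it held in eight of ten or more of these steps.

For this step too the sum came within the allowance: 9.0 kcal/mol, 0.0 kcal/mol from its barrier at ωB97M-V/def2-TZVP; with nothing added the two barriers lie 2.3 kcal/mol apart; this step is one of the 31 steps counted.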